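The forecaster could see the structures, the bonds that change, the level and the medium; it could see no number of the calculation. Let us put the step on the board: `Cc1cc[c:4]([C:2](=[O:3])[N-:1][N+:7](C)(C)C)cc1>>Cc1cc[c:4]([N:1]=[C:2]=[O:3])cc1.C[N:7](C)C`. The step drawn here, read from left to right, is a Curtius-type rearrangement of an N-acyl aminimide, the carbon group passing from the acyl carbon to nitrogen as the tertiary amine leaves.

Let us read the left side together. The ring carbon C4 carries the carbonyl carbon C2, and a methyl group stands para to C4 on the ring. C2 holds the oxygen O3 in a double bond and is joined to N1 by a single bond. N1 carries a formal negative charge. It is joined to N7, which carries a formal positive charge and three methyl groups. On the right side C4 is bonded to N1, C2 has double bonds to both N1 and O3, and N7 stands apart in the neutral tertiary amine. Reading across, C4-N1 forms, C4-C2 breaks and N1-N7 breaks, while C2-N1 rises to a double bond.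

Now we follow the forecaster's reasoning. The forecaster reasoned that the tertiary amine would be an excellent neutral leaving group. The forecaster pictured a single concerted shift: N1 would turn electron-deficient as N1-N7 stretched, and the ring would pass from C2 to N1 in that same motion. The forecaster expected C4-C2 and N1-N7 to stretch to one common length at the transition state. The forecaster judged that bond breaking and bond forming would both be partly advanced there, and that the transition state would be central. The forecaster expected a barrier somewhat lower than for neutral precursors, because the reactant should already be high in energy and the amine should leave as a stable neutral molecule.

Now the calculation, beginning with the energies: unless something else is named, an energy here is an electronic energy at M06-2X/def2-TZVP on geometries from B3LYP-D3(BJ)/def2-SVP in the gas phase, and a barrier is counted from the minimum at the reactant end of the path. In the calculation the climb comes out as a barrier of 38.7 kcal/mol in electronic energy above the minimum at the reactant end of the path at M06-2X/def2-TZVP//B3LYP-D3(BJ)/def2-SVP in the gas phase. The blind forecast of 27.0 kcal/mol for the barrier in electronic energy above the minimum at the reactant end of the path at M06-2X/def2-TZVP//B3LYP-D3(BJ)/def2-SVP in the gas phase came out 11.7 kcal/mol too low. For the step as a whole we have a reaction energy in electronic energy between the minima at the two ends of the path at M06-2X/def2-TZVP//B3LYP-D3(BJ)/def2-SVP in the gas phase that comes to -23.6 kcal/mol.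

Let us go through the geometry bond by bond, beginning with the bond that holds the ring to the carbonyl carbon. We start from C4-C2 measuring 1.51 Å at the reactant end of the path and arrive at C4-C2 measuring 1.64 Å at the transition state. The forecast of 1.85 Å for C4-C2 came out 0.21 Å too long.

The bond to the amine nitrogen is the next one to ask about. Here we go from N1-N7 measuring 1.46 Å at the reactant end of the path to N1-N7 measuring 2.18 Å at the transition state. The forecast of 1.85 Å for N1-N7 came out 0.33 Å too short.

For the bond that forms we have C4-N1 measuring 1.89 Å, and then C4-N1 measuring 1.39 Å at the product end of the path.

Lengths aside, we also want bond orders and charges: by bond order is meant the Wiberg bond order in the IAO basis, by charge the IAO charge, at B3LYP-D3(BJ)/def2-SVP. The optimised structure has a C4-C2 bond order of 0.62 at the transition state, an N1-N7 bond order of 0.26 and a C4-N1 bond order of 0.38. Around C2 we find a C2-N1 bond order of 1.63 and a C2-O3 bond order of 1.65. Let us write the charges of the two nitrogens on the board in pairs. We set a charge of 0.17 e on N7 at the reactant end of the path beside a charge of -0.11 e on N7 at the transition state. We then set a charge of -0.47 e on N1 at the reactant end of the path beside a charge of -0.33 e on N1 at the transition state.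

How far has each bond come by the transition state? N1-N7 has covered 73% of the way to its product bond order; C4-C2 has covered 37% of the way to its product bond order; C4-N1 has covered 36% of the way to its product bond order. The three forming and breaking bonds have made 48% of their change in bond order on average, and the step has a synchronicity of 0.74 at the transition state. Along the path the bonds change in one stage. The blind forecast that the transition state would be central holds: the saddle point is central.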